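Bonds to make and break in `c1ccc([C:6]2=[N:7][C@@H:1](c3ncco3)[CH2:2]2)cc1>>c1ccc([C:6](/[N:7]=[CH:1]\c2ncco2)=[CH2:2])cc1`: C2-C1 breaks, C2-C6 rises to a double bond, N7-C1 rises to a double bond, and C6-N7 drops to a single bond. Exactly one bond is cut outright, and no link appears between atoms that were apart.

Now the left side, atom by atom. The ring has four atoms: C6, N7, C1, C2, and back to C6. C6 carries the phenyl group and is double-bonded to N7, so the ring holds one carbon-nitrogen double bond. C1 carries one hydrogen and the oxazole ring, which is joined through its carbon between nitrogen and oxygen. C2 is a methylene sitting between C1 and C6. With N7, C2, hydrogen and the oxazole ring on it, C1 has four different groups, so it is a stereocentre, and the drawing gives one configuration.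

Right side: once C2-C1 breaks, the four-membered ring is gone. What remains is an open chain with the sequence C2, C6, N7, C1. C2 is now a terminal methylene, double-bonded to C6. C6 keeps its phenyl group and is attached to N7 through a single bond. N7 is double-bonded to C1, and C1 keeps its hydrogen and its oxazole ring. The chain therefore has two double bonds separated by one single bond, one of them carbon-carbon and the other carbon-nitrogen. The drawing fixes the arrangement at the N7-C1 double bond: C6 and the oxazole ring stand on the same side of it. C1 now carries three groups, so the stereocentre is gone too.

Bookkeeping: no atom enters or leaves, no hydrogen moves, and neither side bears a formal charge. The phenyl group and the oxazole ring are drawn alike on both sides. This is one molecule opening into its isomer, and the question for these notes is how high the pass between the two ends is.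

Energies are electronic, at B3LYP-D3(BJ)/def2-SVP; the barrier is counted from the minimum at the reactant end of the path; each number in a solvent rests on single points at the gas-phase geometries and is set against the gas phase; 0.5 kcal/mol or less counts as about the same. For the opening of the ring, the calculation finds a barrier of 33.6 kcal/mol in the gas phase. Acetonitrile raises the barrier by 0.7 kcal/mol in the conductor-like model and raises it by 1.5 kcal/mol in SMD. Toluene raises the barrier by 0.3 kcal/mol in the conductor-like model and raises it by 1.1 kcal/mol in SMD: the first counts as about the same as in the gas phase. Between the two solvents in the conductor-like model the barrier differs by 0.4 kcal/mol, which counts as about the same. By charge is meant the IAO charge. The labelled atoms are, as drawn, the ring atoms C1, C2, C6 and N7: C2-C1 breaks, C2-C6 rises to a double bond, N7-C1 rises to a double bond, and C6-N7 drops to a single bond. At the transition state the labelled atoms bear about as much charge, signs aside, as at the reactant end of the path. In every 100 steps computed alike whose labelled atoms bear about as much charge, signs aside, at the transition state, acetonitrile in the conductor-like model lowers the barrier in 48, raises it in 17 and leaves it about the same in 35: this step belongs to the 17 with the higher barrier; in SMD acetonitrile raises this step's barrier.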